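`C=[C:8]([O:6]C)/[CH:2]=[CH:4]/N`

Bonds to keep straight for this one: C4-O6 forms and C8-O6 breaks. That is the whole of the making and breaking, a methoxy group that leaves C8 and ends up on C4.

The starting material is `C=[C:8]([O:6]C)/[CH:2]=[CH:4]/N`. O6 sits on C8, C8 carries a terminal methylene group through a double bond, and C8 is joined by a single bond to C2. C2 is doubly bonded to C4, and C4 bears the amino group. The product is `C=[C:8]=[CH:2][C@H:4](N)[O:6]C`. Now O6 is on C4, which holds the amino group, the methoxy group, a hydrogen and C2. C2-C4 drops to a single bond. C8-C2 rises to a double bond. C8 keeps its double bond to the methylene carbon, so C8 has two double bonds in the product, one on each side.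

Shape at the saddle point: the reacting atoms C8, C2, C4 and O6 form a ring of four atoms. O6 has to reach across from C8 to C4 with only C2 in between.

Questions for myself. How high is the barrier for this shift of the methoxy group? How does the product lie in energy against the starting material? And how does each number come out at the other levels, taken as single points on the optimised structures?

Convention before any number: unless something else is named, an energy here is an electronic energy at B3LYP-D3(BJ)/def2-SVP in the gas phase, and a barrier is counted from the minimum at the reactant end of the path.

At the geometry's own level the calculation finds a 69.3 kcal/mol barrier in electronic energy above the minimum at the reactant end of the path at B3LYP-D3(BJ)/def2-SVP in the gas phase. Across the step it comes with a reaction energy of 24.5 kcal/mol in electronic energy between the minima at the two ends of the path at B3LYP-D3(BJ)/def2-SVP in the gas phase.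

Next level by name, the one that differs only in the missing dispersion term. Here the methoxy shift has a 70.5 kcal/mol barrier in electronic energy above the minimum at the reactant end of the path at B3LYP/def2-SVP//B3LYP-D3(BJ)/def2-SVP in the gas phase. Set against B3LYP-D3(BJ)/def2-SVP, B3LYP/def2-SVP//B3LYP-D3(BJ)/def2-SVP raises the barrier, counted from the minimum at the reactant end of the path, by 1.2 kcal/mol, both in electronic energy in the gas phase. The two end minima give a reaction energy of 25.1 kcal/mol in electronic energy between the minima at the two ends of the path at B3LYP/def2-SVP//B3LYP-D3(BJ)/def2-SVP in the gas phase.

Then the third level. The single points on the same structures yield a 75.3 kcal/mol barrier in electronic energy above the minimum at the reactant end of the path at M06-2X/def2-TZVP//B3LYP-D3(BJ)/def2-SVP in the gas phase. For the allene product against the starting diene there is a reaction energy of 21.5 kcal/mol in electronic energy between the minima at the two ends of the path at M06-2X/def2-TZVP//B3LYP-D3(BJ)/def2-SVP in the gas phase. As for the shift, set against B3LYP-D3(BJ)/def2-SVP, M06-2X/def2-TZVP//B3LYP-D3(BJ)/def2-SVP raises the barrier, counted from the minimum at the reactant end of the path, by 6.0 kcal/mol, both in electronic energy in the gas phase.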